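`O=[S@:5]1[O:2][CH2:6][CH:7]=[CH:1][C@@H:4]1c1ccco1`

The ring to keep an eye on has six atoms, S5, O2, C6, C7, C1 and C4, in that order round the reactant of `O=[S@:5]1[O:2][CH2:6][CH:7]=[CH:1][C@@H:4]1c1ccco1>>O=[S:5]=[O:2].c1coc(/[CH:4]=[CH:1]/[CH:7]=[CH2:6])c1`. As drawn, from left to right, this step is a retro-hetero-Diels-Alder loss of sulfur dioxide from a sultine to a diene. Note to self on the reactant: S5 is a stereocentre and carries a doubly bonded oxygen outside the ring, plus single bonds to O2 and to C4. O2 sits on the methylene carbon C6. C7 and C1 share the one double bond of the ring, with C7 attached to C6 and C1 attached to C4. C4 is the second stereocentre; it bears one hydrogen and the furan ring, joined through the carbon next to the furan oxygen. Two bonds break: C4-S5 and C6-O2. C4-C1 rises to a double bond, and so does C7-C6, while C1-C7 drops to a single bond. O2-S5 rises to a double bond as well. New on the carbon side is an open chain of four carbons, with the furan ring and a hydrogen on C4 and a terminal methylene at C6. S5 now bears only its two oxygens, as free sulfur dioxide. In this class one molecule passes through the saddle point; its barriers here are measured from the reactant at its lowest located minimum, at B3LYP-D3(BJ)/def2-SVP, gas phase, on that level's own geometries and harmonic frequencies. To the electronic barrier is added the change in zero-point energy, the energy that a molecule's vibrations keep even at absolute zero. This step's barrier goes from 15.7 kcal/mol in electronic energy to 14.0 kcal/mol with zero-point energy: by -1.7 kcal/mol. In the 324 steps counted for this class the median correction is -1.7 kcal/mol, four in five from -1.9 kcal/mol to -1.5 kcal/mol; this step's correction lies inside that range. The rule to carry over: electronic barrier less 1.7 kcal/mol gives the barrier with zero-point energy, within 0.2 kcal/mol for at least four in five counted steps. Here: 15.7 kcal/mol less 1.7 kcal/mol leaves 14.0 kcal/mol, against 14.0 kcal/mol computed: 0.0 kcal/mol apart, inside the margin. With the geometries unchanged, a better level, ωB97M-V/def2-TZVP, gives this step an electronic barrier of 24.9 kcal/mol.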